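I start with what is drawn. The first molecule is `Br[c:9]1o[cH:2][cH:6][cH:7]1`, a five-membered ring with one oxygen. C9 carries the bromine, and C2 is the other carbon next to the oxygen. The second molecule is `CO/[CH:1]=[CH:8]/C=O`. C1 bears the methoxy group and C8 bears the aldehyde. C9-C1 forms and C2-C8 forms. That gives `CO[C@H:1]1[C@@:9]2(Br)O[C@H:2]([CH:6]=[CH:7]2)[C@@H:8]1C=O`, a bicycle with an oxygen bridge.

Now the blind reasoning. The forecaster reasoned that the methoxy group pushes density into the alkene while the aldehyde pulls it out. It reasoned that such an alkene would pair weakly with the ring, so the barrier should sit above that of an unsubstituted partner. The forecaster thought that the meeting of two substituted carbons, the bromine-bearing one and the methoxy-bearing one, would cost a little extra. For the reaction energy the forecaster argued that the ring would give up a large stabilisation against the gain from the two new bonds, so the release should be small.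

I need an energy, so I fix the convention: energies are given in electronic energy at ωB97M-V/def2-TZVP//B3LYP-D3(BJ)/def2-SVP in the gas phase, unless something else is named, and a barrier is counted from the separated molecules. The saddle point, an endo ring of six reacting atoms, stands at a barrier of 26.8 kcal/mol in electronic energy above the separated molecules at ωB97M-V/def2-TZVP//B3LYP-D3(BJ)/def2-SVP in the gas phase. On the height, the blind forecast of 22.0 kcal/mol for the barrier in electronic energy above the separated molecules at ωB97M-V/def2-TZVP//B3LYP-D3(BJ)/def2-SVP in the gas phase was 4.8 kcal/mol too low. The adduct comes out with a reaction energy in electronic energy between the separate, relaxed molecules of the two sides at ωB97M-V/def2-TZVP//B3LYP-D3(BJ)/def2-SVP in the gas phase that comes to -6.1 kcal/mol. The blind forecast of -10.0 kcal/mol for the reaction energy in electronic energy between the separate, relaxed molecules of the two sides at ωB97M-V/def2-TZVP//B3LYP-D3(BJ)/def2-SVP in the gas phase was 3.9 kcal/mol too low.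

Next I walk through the kinds of energy. With vibrations in their ground state, going from electronic energy to electronic energy with zero-point energy at B3LYP-D3(BJ)/def2-SVP in the gas phase moves the barrier, counted from the separated molecules, by 0.8 kcal/mol, which counts as about the same. The enthalpy of activation is the heat content of the saddle point minus that of the starting point, thermal terms included. I find a barrier of 26.9 kcal/mol in enthalpy above the separated molecules at ωB97M-V/def2-TZVP//B3LYP-D3(BJ)/def2-SVP in the gas phase. Then free energy: going from electronic energy to free energy (harmonic, 1 atm) at B3LYP-D3(BJ)/def2-SVP in the gas phase raises the barrier, counted from the separated molecules, by 14.4 kcal/mol. Treating the low modes differently, I get a barrier of 41.6 kcal/mol in free energy (low modes after Grimme, 1 atm) above the separated molecules at ωB97M-V/def2-TZVP//B3LYP-D3(BJ)/def2-SVP in the gas phase. Changing the standard state leaves a barrier of 39.7 kcal/mol in free energy (low modes after Grimme, 1 M) above the separated molecules at ωB97M-V/def2-TZVP//B3LYP-D3(BJ)/def2-SVP in the gas phase.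

Last question: from where do I count? The two partners form a complex, and from it the climb is a barrier of 31.2 kcal/mol in electronic energy above the complex of the two partners at ωB97M-V/def2-TZVP//B3LYP-D3(BJ)/def2-SVP in the gas phase. For the geometry's own method, counted from the complex of the two partners the barrier in electronic energy at B3LYP-D3(BJ)/def2-SVP in the gas phase is 7.1 kcal/mol higher than counted from the separated molecules. Keep basis-set superposition in mind: with a double-zeta basis, partners that sit close use each other's basis functions, so the complex and the saddle point both come out a few kcal/mol too low relative to the separated molecules.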